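`Fc1ccccc1[C:5]#[N+:4][S-:2].COC[C:9]#[CH:8]`

Two bonds have to be made here, C5-C9 and S2-C8, and the drawn structures show none that has to be broken outright. The whole change, with the reacting atoms labelled, is `Fc1ccccc1[C:5]#[N+:4][S-:2].COC[C:9]#[CH:8]>>COC[c:9]1[c:5](-c2ccccc2F)[n:4][s:2][cH:8]1`. Each new bond joins an end of one molecule to an end of the other. C5-N4 and C9-C8, each drawn as a triple bond in the starting materials, are drawn as ring bonds in the product.

The first molecule, `Fc1ccccc1[C:5]#[N+:4][S-:2]`, holds a three-atom chain, with C5, N4 and S2 in a row, a formal positive charge on N4 and a formal negative charge on S2. C5 carries a phenyl ring, and that ring has a fluorine on the carbon next to the point of attachment. S2 is the bare end of the chain. The second molecule, `COC[C:9]#[CH:8]`, has a carbon-carbon triple bond at one end. C8 is the terminal carbon and bears one hydrogen. C9 bears a methoxymethyl group, whose methylene carbon stands directly on the reacting atom.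

The product `COC[c:9]1[cH:8][s:2][n:4][c:5]1-c1ccccc1F` is a neutral, five-membered isothiazole ring. Going round it, the atoms run S2, N4, C5, C9, C8 and back to S2, and N4 and S2 stay joined throughout. The fluorophenyl ring stands on C5, next to N4. The methoxymethyl group stands on C9, between the fluorophenyl-bearing carbon and C8. The hydrogen stays on C8, next to S2. Both substituents reach the ring unchanged, the fluorine on its phenyl carbon and the ether oxygen between its methylene and methyl groups.

As drawn, this reaction is a 1,3-dipolar cycloaddition of a nitrile sulfide to an alkyne; a card of that class is counted over 59 such reactions that we have computed ourselves, each with a path that joins its two ends; all of them are computed here along the path that bonds the substituted carbon of the alkyne to the carbon end of the dipole, and vary in the group on the nitrile sulfide's carbon and in the group on the triple bond; this reaction, of which the same holds, is not among them. A barrier counts from the separated molecules; all energies are electronic, at ωB97M-V/def2-TZVP//B3LYP-D3(BJ)/def2-SVP in the gas phase. The card's barriers have a median of 6.8 kcal/mol, which is the card's estimate for this reaction; eight of ten lie between 5.0 kcal/mol and 13.3 kcal/mol. As an estimate for a member left out, the median of the others has a mean absolute error of 3.2 kcal/mol; for 37% of the members it lies within two kcal/mol. Computed for this reaction itself, the barrier is 9.9 kcal/mol. That lies inside the span of the card's middle eight tenths. The estimate came out 3.1 kcal/mol too low, a miss about as large as the card's mean error of 3.2 kcal/mol. At the saddle point, for C5-C9 eight of ten of the card's reactions have 2.31 Å to 2.45 Å; their median, the estimate, is 2.40 Å, and the calculation gives 2.39 Å, 0.01 Å from it; for S2-C8 eight of ten of the card's reactions have 2.55 Å to 2.75 Å; their median, the estimate, is 2.65 Å, and the calculation gives 2.63 Å, 0.02 Å from it. Which of the two forming bonds is the longer, the estimate has right: S2-C8. Judged by how far the bond changes have come, the transition state is early.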